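A: Start with the bonds. In `C/[CH:3]=[C:6](C)/[C:5](N)=[N:1]/N` one new bond, C3-N1, forms, and that closes the ring of `C[C@@H:3]1[N:1](N)[C:5](N)=[C:6]1C`. No bond is broken outright.

B: And the rest of the chain?

A: C6-C3 drops to a single bond. C5-C6 rises to a double bond. C5-N1 drops to a single bond. N1 keeps its amino group, C5 keeps its own, and C3 and C6 each keep a methyl group.

B: So the two ends of a chain of four atoms meet. What does the saddle point look like?

A: There the reacting atoms N1, C5, C6 and C3 form a ring of four atoms. The saddle point and the minima on both sides of it were optimised at B3LYP-D3(BJ)/def2-SVP. Every other level is a single point on those structures.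

B: Then my questions are these. How high is the climb from the open chain? How much does that number move when the level is changed while the structures stay as they are? Which way does it go?

A: One convention before any number: energies are given in electronic energy at B3LYP-D3(BJ)/def2-SVP in the gas phase, unless something else is named, and a barrier is counted from the minimum at the reactant end of the path.

B: Good. Take the shifts, then the barriers, and keep one order of levels.

A: The neighbour by name comes next: set against B3LYP-D3(BJ)/def2-SVP, B3LYP/def2-SVP//B3LYP-D3(BJ)/def2-SVP moves the barrier, counted from the minimum at the reactant end of the path, by 0.3 kcal/mol, which counts as about the same, both in electronic energy in the gas phase.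

B: And the other level?

A: Set against B3LYP-D3(BJ)/def2-SVP, ωB97M-V/def2-TZVP//B3LYP-D3(BJ)/def2-SVP raises the barrier, counted from the minimum at the reactant end of the path, by 1.7 kcal/mol, both in electronic energy in the gas phase.

B: Now the heights themselves, beginning with the level of the optimisation.

A: For the ring closure the calculation gives a barrier of 40.6 kcal/mol in electronic energy above the minimum at the reactant end of the path at B3LYP-D3(BJ)/def2-SVP in the gas phase.

B: The single points?

A: The next level yields a barrier of 40.3 kcal/mol in electronic energy above the minimum at the reactant end of the path at B3LYP/def2-SVP//B3LYP-D3(BJ)/def2-SVP in the gas phase.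

B: And the remaining one?

A: It comes out with a barrier of 42.3 kcal/mol in electronic energy above the minimum at the reactant end of the path at ωB97M-V/def2-TZVP//B3LYP-D3(BJ)/def2-SVP in the gas phase.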